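Let us put the step on the board: `CC(=O)[C:4](C)=[N+:6]=[N-:7].CS(=O)(=O)[C:2]#[N:1]>>CC(=O)[C@@:4]1(C)[N:6]=[N:7][N:1]=[C:2]1S(C)(=O)=O`.

We have two bonds to make, C4-C2 and N7-N1. As drawn, no bond breaks outright: C4-N6 drops to a single bond, and C2-N1 drops to a double bond. C4 carries a methyl group and an acetyl group, and C2 carries a methylsulfonyl group. The two new bonds close a ring of five atoms in the product: C4, N6, N7, N1 and C2.

As drawn, from left to right, this step is a 1,3-dipolar cycloaddition of a diazo compound to a cyano group.

At the saddle point the reacting atoms form a ring of five atoms, and the arrangement is s-cis: the carbonyl group on C4 has its oxygen on the same side of its bond to C4 as the double bond C4-N6. We locate this saddle point and the minima on both sides at B3LYP-D3(BJ)/def2-SVP in gas phase, and every other level here is a single point on those structures. Two questions go up on the board. How high is the barrier at each level? And how far does that number differ from level to level?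

For the numbers, what follows is electronic energy at B3LYP-D3(BJ)/def2-SVP in the gas phase, with each barrier counted from the separated molecules, wherever nothing else is named. The geometry's own level gives a 4.3 kcal/mol barrier at B3LYP-D3(BJ)/def2-SVP in the gas phase, in electronic energy, above the separated molecules. Keeping those structures, the first single point gives a 7.5 kcal/mol barrier at M06-2X/6-31G(d)//B3LYP-D3(BJ)/def2-SVP in the gas phase, in electronic energy, above the separated molecules. The second single point, on the same structures, arrives at a 12.5 kcal/mol barrier at M06-2X/def2-TZVP//B3LYP-D3(BJ)/def2-SVP in the gas phase, in electronic energy, above the separated molecules.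

Now we turn to the two ends of the step. Here the geometry's own level gives a -17.4 kcal/mol reaction energy at B3LYP-D3(BJ)/def2-SVP in the gas phase, in electronic energy, between the separate, relaxed molecules of the two sides. Beside it we write a -20.6 kcal/mol reaction energy at M06-2X/6-31G(d)//B3LYP-D3(BJ)/def2-SVP in the gas phase, in electronic energy, between the separate, relaxed molecules of the two sides. The third entry on the board is a -12.8 kcal/mol reaction energy at M06-2X/def2-TZVP//B3LYP-D3(BJ)/def2-SVP in the gas phase, in electronic energy, between the separate, relaxed molecules of the two sides.

Next we set each single-point barrier against the geometry's own level. For the first single point, in electronic energy in the gas phase, the change from B3LYP-D3(BJ)/def2-SVP to M06-2X/6-31G(d)//B3LYP-D3(BJ)/def2-SVP raises the barrier, counted from the separated molecules, by 3.2 kcal/mol. For the second single point, in electronic energy in the gas phase, the change from B3LYP-D3(BJ)/def2-SVP to M06-2X/def2-TZVP//B3LYP-D3(BJ)/def2-SVP raises the barrier, counted from the separated molecules, by 8.2 kcal/mol.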